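Which bonds have to be made and broken in `COC(=O)[N-:4]/[N+:5](C)=[N:2]/C.COC(=O)[CH:1]=[CH2:9]>>COC(=O)[N:4]1[N:5](C)[N:2](C)[C@H:1](C(=O)OC)[CH2:9]1`? N2-C1 and N4-C9 form, and these are the two new bonds of the step. No bond breaks outright. N5-N4 is drawn as a single bond on both sides of the arrow. N2-N5 drops to a single bond, and C1-C9 drops to a single bond.

As drawn, from left to right, this step is a 1,3-dipolar cycloaddition of an azimine to an alkene.

What does the nitrogen partner carry? The azimine `C/[N:2]=[N+:5](\C)[N-:4]C(=O)OC` is an open chain of three nitrogen atoms, with N5 in the middle, N2 at one end and N4 at the other. N2 bears a methyl group and is joined to N5 by the drawn double bond. N5 bears a second methyl group and the formal positive charge. N4 bears the formal negative charge and a methoxycarbonyl group, whose carbonyl carbon is bonded directly to N4.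

What does the alkene carry? In methyl acrylate, `[CH2:9]=[CH:1]C(=O)OC`, the two carbon atoms of the double bond differ. C1 bears one hydrogen and the methyl ester group, whose carbonyl carbon is bonded directly to C1. C9 is a methylene end with two hydrogens and no other group.

Which end meets which? As drawn, N2, with its methyl group, joins C1, the carbon with the ester group. N4, with its methoxycarbonyl group, joins C9, the methylene end.

What comes out? The product `COC(=O)[C@@H:1]1[CH2:9][N:4](C(=O)OC)[N:5](C)[N:2]1C` is a saturated ring of five atoms, running N4, N5, N2, C1, C9 and back to N4. Three nitrogen atoms stand in a row in that ring, and the formal charges drawn on N4 and N5 are gone. Every group stays where it was: the methoxycarbonyl group on N4, a methyl group on N5, a methyl group on N2, and the ester group on C1. C1 also keeps its hydrogen and is drawn as a stereocentre. C9 is now a ring methylene between C1 and N4.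

What shape does the transition state have? At the saddle point the reacting atoms form a ring of five atoms, and the shape is exo, with the acrylate's carbonyl group s-trans to the C1-C9 double bond.

A bond's progress is the share made of its change in Wiberg bond order from end to end of the path; the energies, electronic, in the gas phase, at B3LYP-D3(BJ)/def2-SVP, count from the complex of the two partners. 11.8 kcal/mol is the barrier, -23.0 kcal/mol the reaction energy. The saddle point has N2-C1 at 2.19 Å (bond order 0.34) and N4-C9 at 2.02 Å (bond order 0.45).

On the mean the two forming bonds have come 40% of their way at the saddle point; the 45 steps of its class computed alike show a median of 39%, eight of ten between 35% and 41%: this step lies at the upper edge of that span. Cut in two at their median reaction energy, -26.9 kcal/mol, these steps part so: the more downhill half has its saddle points at a median of 38%, the other half at 40%: in this class the bonds have come less far at the saddle points of the more downhill steps; this step is of the less downhill half. Three classes computed alike, in the order of their median reaction energies, each with that median and with the median of how far the bonds have come at its saddle points: 145 steps of the kind a 1,3-dipolar cycloaddition of an azide to an alkyne: -66.6 kcal/mol, 22%; this step's own class, 45 steps: -26.9 kcal/mol, 39%; 158 steps of the kind a loss of carbon monoxide from a furan-2,3-dione to an alpha-oxoketene: +18.8 kcal/mol, 69%.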